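Two bonds have to be broken in `C[C:3]1(C)[C:5](=O)[O:2][C@@H:4]1c1ccc(Br)cc1>>C[C:3](C)=[C:5]=O.Brc1ccc([CH:4]=[O:2])cc1`, C3-C4 and O2-C5, and no bond has to be made between atoms that stand apart in the reactant. What has to be made instead is bond order in the two ring bonds that remain: C3-C5 rises to a double bond, and C4-O2 rises to a double bond. The reactant `C[C:3]1(C)[C:5](=O)[O:2][C@@H:4]1c1ccc(Br)cc1` is a lactone with a four-membered ring. That ring runs from C3 through C5 and O2 to C4 and back to C3, so every one of its atoms takes part in the change. C3 carries two methyl groups, and in the ketene `C[C:3](C)=[C:5]=O` it keeps them and ends doubly bonded to C5. C5 starts as the carbonyl carbon of the lactone, with bonds to C3, to O2 and to its own exocyclic oxygen, and it ends as the central carbon of the ketene. The carbon-oxygen double bond at C5 is drawn double on both sides of the arrow. C4 carries one hydrogen and the bromophenyl ring, with the bromine para to C4, and the bonds to both of these stay as drawn. O2 starts as the ring oxygen, bonded to both C4 and C5, and in the aldehyde `[O:2]=[CH:4]c1ccc(Br)cc1` it is bonded to C4 alone. The molecule therefore comes apart into two fragments, one holding C3 and C5, the other holding C4 and O2. Read backwards, the same drawing joins the ketene to the aldehyde across their double bonds, with C3 meeting C4 and O2 meeting C5. C4 is the one stereocentre of the reactant, and neither product has a stereocentre.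

Each number in a solvent rests on single points at the gas-phase geometries, in electronic energy at B3LYP-D3(BJ)/def2-SVP, and is set against the gas phase; the barrier is counted from the minimum at the reactant end of the path; up to 0.5 kcal/mol counts as about the same. The calculation finds a barrier of 51.3 kcal/mol in the gas phase. The conductor-like model raises the barrier by 0.9 kcal/mol in acetonitrile and raises it by 0.6 kcal/mol in toluene. SMD raises the barrier by 1.4 kcal/mol in acetonitrile and raises it by 0.7 kcal/mol in toluene. The conductor-like model and SMD lie within 0.5 kcal/mol of each other in the barrier, for each solvent. The charges are IAO charges. The labelled atoms are the ring atoms C3, C4, C5 and O2 as drawn, and the bonds that change at them are C3-C4 and O2-C5, which break, and C3-C5 and C4-O2, which rise to double bonds. The labelled atoms bear 0.14 e more charge, whatever its sign, at the transition state than at the reactant end of the path. In every 100 steps computed alike whose labelled atoms bear over 0.10 e more charge, signs aside, at the transition state, acetonitrile in the conductor-like model lowers the barrier in 62, raises it in 17 and leaves it about the same in 21: this step belongs to the 17 with the higher barrier; in SMD acetonitrile raises this step's barrier. On the same geometries the more reliable ωB97M-V/def2-TZVP gives this step a gas-phase barrier of 60.1 kcal/mol.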